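The question: for the step `C/[N:9]=[C:4](\C1CCC1)[O:2][C:7](C)=O>>C[N:9]([C:4](C1CCC1)=[O:2])[C:7](C)=O`, how high is the barrier, how long are the two changing bonds at the transition state, and where on the path does that transition state stand?

The forecaster could see the structures, the bonds that change, the level and the medium, and it could see no number of the calculation. The step drawn here, read from left to right, is a Mumm rearrangement.

Read from the drawing, C4 carries the cyclobutyl ring, a double bond to N9 and a single bond to O2. N9 carries a methyl group, and O2 carries the acetyl group, whose carbonyl carbon is C7. On the product side, C7 is bonded to N9. N9-C7 forms and O2-C7 breaks. C4-O2 rises to a double bond, and C4-N9 drops to a single bond. No bond of the cyclobutyl ring changes, and the methyl group stays on N9. Both sides of the arrow hold the same atoms, so the acetyl group moves inside one molecule, between two atoms that are both bonded to C4.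

The forecaster reasoned that C7 would be an electrophilic centre. It reasoned that the carbonyl oxygen on C7 would take up negative charge during the addition and help the shift. The forecaster thought that the methyl group would make N9 a little more nucleophilic. The forecaster judged that forcing the lone pair of N9 onto C7 would be costly. It thought that twisting the imidate unit would cost energy too. The forecaster reasoned from this balance to one figure for the barrier of a neutral, uncatalysed shift. The forecaster expected the two partial bonds to be of similar length. The forecaster reasoned that N9-C7 would be the shorter one because bond formation to the nucleophilic nitrogen should be slightly ahead. The forecaster assumed that bond making and bond breaking would be balanced, and it concluded that the transition state would be central.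

Now the calculation. Its optimised saddle point has a single imaginary frequency of 361i cm-1. Of the stretching of the two forming and breaking bonds in the imaginary mode, N9-C7 makes up 44%.

How high is the climb to this point? For the height of the path, energies are given in electronic energy at ωB97M-V/def2-TZVP//B3LYP-D3(BJ)/def2-SVP in the gas phase, unless something else is named, and a barrier is counted from the minimum at the reactant end of the path. The calculation puts the step at a barrier of 17.3 kcal/mol in electronic energy above the minimum at the reactant end of the path at ωB97M-V/def2-TZVP//B3LYP-D3(BJ)/def2-SVP in the gas phase. The blind forecast of 29.0 kcal/mol for the barrier in electronic energy above the minimum at the reactant end of the path at ωB97M-V/def2-TZVP//B3LYP-D3(BJ)/def2-SVP in the gas phase came out 11.7 kcal/mol too high. Across the whole step comes a -19.1 kcal/mol reaction energy in electronic energy between the minima at the two ends of the path at ωB97M-V/def2-TZVP//B3LYP-D3(BJ)/def2-SVP in the gas phase.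

What of the two changing bonds at the saddle point? The breaking bond starts from an O2-C7 distance of 1.38 Å at the reactant end of the path and reaches an O2-C7 distance of 1.75 Å at the transition state. The forecast of 1.88 Å for O2-C7 came out 0.13 Å too long, which counts as a hit. The forming bond aims at an N9-C7 distance of 1.42 Å at the product end of the path and stands at an N9-C7 distance of 1.90 Å at the transition state. The forecast of 1.80 Å for N9-C7 came out 0.10 Å too short, which counts as a hit. But the guess that N9-C7 would be the shorter of the two bonds did not hold.

On the bonding at the saddle point, the charges are IAO charges and the bond orders are of Wiberg's kind, in the IAO basis, at B3LYP-D3(BJ)/def2-SVP. The structure there has an O2-C7 bond order of 0.49 at the transition state beside an N9-C7 bond order of 0.43. The bonds at C4 take part too, with a C4-O2 bond order of 1.27 and a C4-N9 bond order of 1.56. On the charges, the path runs from O2 with a charge of -0.33 e at the reactant end of the path to O2 with a charge of -0.45 e at the transition state.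

Where, then, does the saddle point stand between the two ends? O2-C7 has covered 50% of the way to its product bond order, and N9-C7 has covered 39% of the way to its product bond order. By this measure, the guess that bond formation would be slightly ahead did not hold. The two forming and breaking bonds have made 45% of their change in bond order on average. The blind forecast that the transition state would be central holds: the saddle point is central.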